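`OC[C:3](/[CH:8]=[CH:5]/CCC[CH:7]=[CH2:6])=[CH2:9]`

I need two new bonds, C5-C7 and C9-C6, and I start from the drawing: `OC[C:3](/[CH:8]=[CH:5]/CCC[CH:7]=[CH2:6])=[CH2:9]>>OC[C:3]1=[CH:8][C@@H:5]2CCC[C@H:7]2[CH2:6][CH2:9]1`. As drawn, from left to right, this step is an intramolecular Diels-Alder reaction.

Now I read the reactant atom by atom. C9 is a terminal methylene, double-bonded to C3. C3 carries the hydroxymethyl group and is singly bonded to C8. C8 is double-bonded to C5. C6 is the other terminal methylene, double-bonded to C7. From C5 to C7 runs a tether of three methylene groups.

Now the bookkeeping, and I commit to it bond by bond. C5-C7 forms. C9-C6 forms. C3-C9 drops to a single bond. C5-C8 drops to a single bond. C7-C6 drops to a single bond. C8-C3 rises to a double bond. So the product has its double bond between C3 and C8, and the hydroxymethyl group stays on C3.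

Next I count rings. The product has a six-membered ring fused to a five-membered ring. The two rings share C5-C7. C5 and C7 each keep one hydrogen and become stereocentres, and the drawn product fixes both.

That is all the drawing gives me. Now I need numbers. From here on I keep to the setting, unless another is named: electronic energy, B3LYP-D3(BJ)/def2-SVP, the gas phase, with a barrier measured from the minimum at the reactant end of the path. The bond orders are of Wiberg's kind, in the IAO basis and the charges are IAO charges.

The gaps to watch lie between C5 and C7 and between C9 and C6: at 4% of the stretch of the path in which the bonds change, the electronic energy at B3LYP-D3(BJ)/def2-SVP in the gas phase is 9.8 kcal/mol above the minimum at the reactant end of the path, with C5-C7 at 2.63 Å (bond order 0.06), C9-C6 at 2.73 Å (0.06).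

Where does the transition state lie? The transition state comes at 46% of the stretch of the path in which the bonds change. How high does it stand? The calculation gives a barrier of 20.1 kcal/mol at B3LYP-D3(BJ)/def2-SVP in the gas phase, in electronic energy, above the minimum at the reactant end of the path. Next to it comes a barrier of 25.0 kcal/mol at ωB97M-V/def2-TZVP//B3LYP-D3(BJ)/def2-SVP in the gas phase, in electronic energy, above the minimum at the reactant end of the path. Is that saddle point early or late? At the transition state the two forming bonds stand, on average, at 36% of their change in bond order; under 40% counts as early and over 60% as late, so it is early; the per cent of the stretch measures something else, the place on the way. The path runs in one stage. The ring fusion at the saddle point is trans.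

I go back to C5-C7 and C9-C6 there: at 46% of the stretch of the path in which the bonds change, the electronic energy at B3LYP-D3(BJ)/def2-SVP in the gas phase is 20.1 kcal/mol above the minimum at the reactant end of the path, with C5-C7 at 2.23 Å (bond order 0.34), C9-C6 at 2.24 Å (0.38). The path goes on beyond the point at 46% of that stretch: the energy there is still 57.1 kcal/mol above the minimum at the product end of the path. For the whole step I write down a reaction energy of -37.0 kcal/mol at B3LYP-D3(BJ)/def2-SVP in the gas phase, in electronic energy, between the minima at the two ends of the path.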